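The question is which bonds change between which labelled atoms in the step `CC(=O)[N-:9]/[N+:2](C)=[N:7]/C.CO[CH:6]=[CH2:4]>>CO[C@@H:6]1[N:7](C)[N:2](C)[N:9](C(C)=O)[CH2:4]1`, and what stands at those atoms. In `CC(=O)[N-:9]/[N+:2](C)=[N:7]/C` three nitrogens form a chain: N9 bears the acetyl group and the formal negative charge, N2 in the middle bears a methyl group and the formal positive charge, and N7 bears a methyl group and a double bond to N2. In `CO[CH:6]=[CH2:4]` the double bond joins C6, which bears the methoxy group and one hydrogen, to C4, a methylene end. The step drawn here, read from left to right, is a 1,3-dipolar cycloaddition of an azimine to an alkene. N7-C6 forms at the methoxy-bearing carbon, and N9-C4 forms at the methylene end in the same step. C6-C4 drops to a single bond, and N7-N2 drops to a single bond. The product `CO[C@@H:6]1[N:7](C)[N:2](C)[N:9](C(C)=O)[CH2:4]1` holds a ring of five atoms, C6, N7, N2, N9 and C4, and each of the three nitrogens has three single bonds and no formal charge. C6 is a stereocentre in the drawing, and C4 is now a ring methylene. No structure was relaxed in a solvent model: each such model acts on the gas-phase geometries as they are; every barrier here is an electronic energy at B3LYP-D3(BJ)/def2-SVP; barriers are heights above the separated molecules. This step has a barrier of 13.1 kcal/mol in a conductor-like polarizable continuum model of acetonitrile and one of 12.4 kcal/mol in the SMD (solvation model based on density) continuum model of acetonitrile: the change of model shifts the barrier by -0.7 kcal/mol. Looking at all 224 counted steps of this class, the shifts centre on a median of -0.7 kcal/mol, with eight of ten inside -1.2 kcal/mol to -0.3 kcal/mol; this step is one of the counted; it lies within that span. Turning to a further step of this class, the class's rule gives that step's barrier in the SMD model of acetonitrile as the one in the conductor-like model of acetonitrile less 0.7 kcal/mol, the margin being 0.5 kcal/mol (so far does the span reach from its median); the margin speaks of the shift alone and leaves open whether either model is right; at 0.5 kcal/mol the margin is over half of the median's 0.7 kcal/mol: the rule says which way the barrier shifts rather than how far. For the step at hand, 13.1 kcal/mol less 0.7 kcal/mol gives 12.4 kcal/mol, the very value computed in the SMD model of acetonitrile, to the tenth; without the 0.7 kcal/mol of the rule the gap is 0.7 kcal/mol. On the same geometries the more reliable ωB97M-V/def2-TZVP puts this step's gas-phase barrier 7.6 kcal/mol higher than B3LYP-D3(BJ)/def2-SVP does.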